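`FC(F)[C:8]#[N+:5][S-:7].C/[CH:4]=[N:6]/c1ccccc1`

The bonds to be made and broken are named here by the labels C8, N5, S7, C4 and N6 of the reaction as drawn: `FC(F)[C:8]#[N+:5][S-:7].C/[CH:4]=[N:6]/c1ccccc1>>C[C@H:4]1[C:8](C(F)F)=[N:5][S:7][N:6]1c1ccccc1`. As drawn, from left to right, this step is a 1,3-dipolar cycloaddition of a nitrile sulfide to an imine. This way round is one of two ways in which these two partners could add; calculation alone does not settle which way such partners take in an experiment. Two bonds form, C8-C4 and S7-N6, and neither has a counterpart on the reactant side. The nitrile sulfide `FC(F)[C:8]#[N+:5][S-:7]` is an open chain of C8, N5 and S7, with a formal positive charge on N5 and a formal negative charge on S7. Its C8 carries a difluoromethyl group, and its S7 carries no substituent. The imine `C/[CH:4]=[N:6]/c1ccccc1` has a methyl group and a hydrogen on C4 and a phenyl group on N6, and these carbon groups are drawn trans across the double bond C4-N6. In C8-C4, the carbon end of the nitrile sulfide is joined to the imine carbon. In S7-N6, the sulfur end is joined to the imine nitrogen. No bond breaks outright on the way to the product. C8-N5 is drawn triple on the left and double on the right, and C4-N6 drops to a single bond. The product `C[C@H:4]1[C:8](C(F)F)=[N:5][S:7][N:6]1c1ccccc1` is one uncharged molecule, a five-membered ring of one sulfur, two nitrogen and two carbon atoms. The formal charges of N5 and S7 are absent from its drawing. C4 is a stereocentre there, drawn as one enantiomer. The class is one in which two molecules become one; a reaction energy here is the product side's energy less the reactant side's, taken between the separate, relaxed molecules of the two sides; the level is B3LYP-D3(BJ)/def2-SVP in the gas phase, for geometries and harmonic frequencies too. The correction of this step is +3.8 kcal/mol: its reaction energy is -35.3 kcal/mol in electronic energy and -31.5 kcal/mol with zero-point energy. Zero-point energy is what vibrations hold even at absolute zero; where two molecules join, part of their translation and rotation turns into new vibrations, which add to the product side's zero-point energy. Leaving the class aside and counting all 22,029 computed steps in which two molecules become one, none larger than 28 non-hydrogen atoms, the middle one of the corrections is +4.5 kcal/mol; four in five stay between +3.4 kcal/mol and +5.6 kcal/mol; where no class is known, add 4.5 kcal/mol to the electronic reaction energy and keep a margin of 1.1 kcal/mol. That count is mostly of cycloadditions, though, and a whole class of any kind can lie outside its margin. Within the class, over 69 counted steps, the correction has its median at +3.9 kcal/mol; +3.4 kcal/mol to +4.7 kcal/mol holds four of five; this step's own correction lies inside that range. With the class known, add 3.9 kcal/mol to a further step's electronic reaction energy to get the one with zero-point energy, with a margin of 0.8 kcal/mol, as far as that range reaches from the median; such a margin covers the correction alone and says nothing of how accurate either reaction energy is. Worked on this step, the rule by the count of molecules gives -30.8 kcal/mol; computed: -31.5 kcal/mol; 0.7 kcal/mol apart, inside the count's margin of 1.1 kcal/mol. The class's rule on this step: -35.3 kcal/mol plus 3.9 kcal/mol gives -31.4 kcal/mol, 0.1 kcal/mol from the computed -31.5 kcal/mol, inside the class's margin of 0.8 kcal/mol; of the two the class's rule lands nearer. B3LYP-D3(BJ)/def2-SVP puts this step's electronic reaction energy too high: on the same geometries ωB97M-V/def2-TZVP gives -44.0 kcal/mol.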